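All the forecaster had was the drawn structures, the bonds that change and the question asked; no energy, distance or bond order from the calculation was in its hands. The step as drawn is `COC(=O)[C:2]1=[CH:11][C@@H:5]2[C:4](=O)[O:9][C@H:7]1[CH:3]=[C:6]2c1ccco1>>COC(=O)[c:2]1[cH:11][cH:5][c:6](-c2ccco2)[cH:3][cH:7]1.O=[C:4]=[O:9]`. The step drawn here, read from left to right, is a retro-Diels-Alder loss of carbon dioxide from the bicyclic adduct of a 2-pyrone and an alkyne.

Read the left side as a chemist would. C2, C11, C5, C6, C3 and C7 make a six-membered carbon ring, with one double bond between C2 and C11 and another between C3 and C6. The methyl ester group sits on C2 and the furan ring on C6. C5 and C7 are the bridgeheads, and a lactone bridge runs across the ring from C5 through the carbonyl carbon C4 to the ring oxygen O9 and on to C7. On the right stand carbon dioxide, built from C4, O9 and the carbonyl oxygen, and a benzene ring with the ester and the furan opposite each other. To get there, C5-C4 and C7-O9 must break, and O9-C4 rises to a double bond.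

From this much the forecaster reasoned that the step should release a great deal of energy because it builds a benzene ring and a very stable small molecule. A step that strongly downhill should have its transition state on the reactant side, with both breaking bonds only moderately stretched. The forecaster expected an early saddle point. The forecaster argued that a carbon-carbon bond is intrinsically longer, so the two distances at the saddle point should be close, with C5-C4 slightly the larger. The forecaster judged that lactones of this bridged type should need heating but lose carbon dioxide readily. It expected the ester and furyl groups to lower the barrier compared with an unsubstituted case, and the benzene ring starting to appear at the transition state should lower it further. It guessed a figure for that barrier and one for each of the two distances.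

Now to the optimised structures. Take the reactant: its geometry has a C5-C4 distance of 1.55 Å at the reactant end of the path and a C7-O9 distance of 1.47 Å. For the carbon-carbon bond the saddle point shows a C5-C4 distance of 1.74 Å at the transition state. The forecast of 2.20 Å for C5-C4 was 0.46 Å too long. On the carbon-oxygen side the same structure has a C7-O9 distance of 1.92 Å. The forecast of 2.05 Å for C7-O9 was 0.13 Å too long, which counts as a hit. The guess that C5-C4 would be slightly the longer of the two does not hold: at the saddle point it is the shorter.

Distances are only part of what a chemist wants from this structure. By bond order is meant the Wiberg bond order in the IAO basis, by charge the IAO charge, at B3LYP-D3(BJ)/def2-SVP. Within the carbon ring, the two bonds drawn double stand at a bond order of 1.64 for C11-C2 at the transition state and a bond order of 1.58 for C6-C3. Around C5 the ring bonds show a bond order of 1.11 for C5-C11 and a bond order of 1.06 for C5-C6. Around C7 the ring bonds show a bond order of 1.12 for C2-C7 and a bond order of 1.20 for C7-C3. The leaving fragment carries a bond order of 1.40 for O9-C4.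

The charges on that fragment come next. O9 goes from a charge of -0.33 e on O9 at the reactant end of the path to a charge of -0.40 e on O9 at the transition state, and C4 goes from a charge of 0.52 e on C4 at the reactant end of the path to a charge of 0.53 e on C4 at the transition state.

That leaves the two bonds being cut, which stand at a bond order of 0.66 for C5-C4 and a bond order of 0.45 for C7-O9. Counted as progress, C5-C4 has covered 27% of the way to its product bond order, and C7-O9 has covered 49% of the way to its product bond order. Over the pair, on average the two breaking bonds stand at 38% of their change in bond order. The blind forecast that the transition state would be early holds: the saddle point is early. Along the path C5-C4 lags behind C7-O9, and along the path the bonds change in one stage.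

Now the energy. Unless something else is named, an energy here is a free energy (harmonic, 1 M) at ωB97M-V/def2-TZVP on geometries from B3LYP-D3(BJ)/def2-SVP in the gas phase, and a barrier is counted from the minimum at the reactant end of the path. Over the whole step the calculation arrives at a reaction energy in free energy (harmonic, 1 M) between the minima at the two ends of the path at ωB97M-V/def2-TZVP//B3LYP-D3(BJ)/def2-SVP in the gas phase that comes to -52.4 kcal/mol. For the climb to the saddle point it has a 16.4 kcal/mol barrier in free energy (harmonic, 1 M) above the minimum at the reactant end of the path at ωB97M-V/def2-TZVP//B3LYP-D3(BJ)/def2-SVP in the gas phase. The blind forecast of 26.0 kcal/mol for the barrier in free energy (harmonic, 1 M) above the minimum at the reactant end of the path at ωB97M-V/def2-TZVP//B3LYP-D3(BJ)/def2-SVP in the gas phase was 9.6 kcal/mol too high.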